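Take the reaction as drawn: `C[C:3](=O)[O:4]/[CH:8]=[CH:7]\[CH:1]=[N:9]\C1CCCC1>>C[C:3](=O)[N:9](C1CCCC1)/[CH:1]=[CH:7]\[CH:8]=[O:4]`. On the left, an acetyl group sits on O4, and O4 is bonded to C8. C8 is joined through C7 to C1, and C1 carries the imine nitrogen N9, which also bears a cyclopentyl ring. On the right, the acetyl carbon C3 sits on N9, and C8 has become an aldehyde carbon with O4 as its oxygen.

What has to change? N9-C3 forms and O4-C3 breaks. Along the chain, C8-O4 rises to a double bond and C1-C7 rises to a double bond. C7-C8 drops to a single bond, and N9-C1 drops to a single bond. As drawn, from left to right, this step is a 1,5-shift of an acyl group from oxygen to nitrogen.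

How hard should this be, judging from the structures alone? The forecaster reasoned that N9 should be a reasonably good nucleophile and that the ester oxygen should activate C3. It expected substantial breaking of O4-C3 with N9-C3 only partly formed. It also reasoned that there would be no medium around the molecule to stabilise the partial charge.

And where should the step end? The forecaster argued that turning an ester into an amide should release energy. It reasoned that turning an enol ester into a conjugated aldehyde should help as well. It concluded that the step should run downhill.

Now you can leave the structures and turn to the calculation. The level is ωB97M-V/def2-TZVP//B3LYP-D3(BJ)/def2-SVP in the gas phase and the energies are given in electronic energy, unless something else is named; a barrier is counted from the reactant at its lowest located minimum. The calculation gives a 16.9 kcal/mol barrier in electronic energy above the reactant at its lowest located minimum at ωB97M-V/def2-TZVP//B3LYP-D3(BJ)/def2-SVP in the gas phase. The blind forecast of 24.0 kcal/mol for the barrier in electronic energy above the reactant at its lowest located minimum at ωB97M-V/def2-TZVP//B3LYP-D3(BJ)/def2-SVP in the gas phase was 7.1 kcal/mol too high.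

Does the count change with its starting point? The path offers you one of its own, with a 10.0 kcal/mol barrier in electronic energy above the minimum at the reactant end of the path at ωB97M-V/def2-TZVP//B3LYP-D3(BJ)/def2-SVP in the gas phase.

Now keep the geometries and swap the method. With the saddle point and the minima on both sides kept as optimised at B3LYP-D3(BJ)/def2-SVP, the barrier in electronic energy above the reactant at its lowest located minimum in the gas phase comes to 14.4 kcal/mol at B3LYP-D3(BJ)/def2-SVP, 14.8 kcal/mol at ωB97X-D/def2-SVP, 17.3 kcal/mol at ωB97X-D/def2-TZVP and 16.9 kcal/mol at ωB97M-V/def2-TZVP. How far does each swap shift the count? In electronic energy in the gas phase, the change from B3LYP-D3(BJ)/def2-SVP to ωB97X-D/def2-SVP//B3LYP-D3(BJ)/def2-SVP moves the barrier, counted from the reactant at its lowest located minimum, by 0.4 kcal/mol, which counts as about the same. Next, in electronic energy in the gas phase, the change from B3LYP-D3(BJ)/def2-SVP to ωB97X-D/def2-TZVP//B3LYP-D3(BJ)/def2-SVP raises the barrier, counted from the reactant at its lowest located minimum, by 2.9 kcal/mol.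

What happens once you surround the molecule with a continuum? Going from the gas phase to a conductor-like polarizable continuum model of acetonitrile at B3LYP-D3(BJ)/def2-SVP, in electronic energy, lowers the barrier, counted from the reactant at its lowest located minimum, by 1.9 kcal/mol. Beside that, going from the gas phase to the SMD (solvation model based on density) continuum model of acetonitrile at B3LYP-D3(BJ)/def2-SVP, in electronic energy, lowers the barrier, counted from the reactant at its lowest located minimum, by 1.8 kcal/mol. Turn to the other solvent, and going from the gas phase to a conductor-like polarizable continuum model of toluene at B3LYP-D3(BJ)/def2-SVP, in electronic energy, moves the barrier, counted from the reactant at its lowest located minimum, by 1.0 kcal/mol, which counts as about the same. Its second model completes the set: going from the gas phase to the SMD (solvation model based on density) continuum model of toluene at B3LYP-D3(BJ)/def2-SVP, in electronic energy, moves the barrier, counted from the reactant at its lowest located minimum, by 0.9 kcal/mol, which counts as about the same.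

So where does the step lead? The path closes with a reaction energy of -5.8 kcal/mol in electronic energy between the minima at the two ends of the path at ωB97M-V/def2-TZVP//B3LYP-D3(BJ)/def2-SVP in the gas phase. Beside it stands a reaction energy of -6.7 kcal/mol in electronic energy between the minima at the two ends of the path at B3LYP-D3(BJ)/def2-SVP in the gas phase. Last comes a reaction energy of -2.6 kcal/mol in electronic energy between the separate, relaxed molecules of the two sides at ωB97M-V/def2-TZVP//B3LYP-D3(BJ)/def2-SVP in the gas phase. The blind forecast of -17.0 kcal/mol for the reaction energy in electronic energy between the separate, relaxed molecules of the two sides at ωB97M-V/def2-TZVP//B3LYP-D3(BJ)/def2-SVP in the gas phase was 14.4 kcal/mol too low.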